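`C[O:7][C:6](C)(C)[CH:4](N)[C:5](=O)O`

Which groups sit on the reacting atoms? An amino group and a carboxylic acid group stand on C4, and a methoxy group and two methyl groups stand on the neighbouring carbon C6, in the step `C[O:7][C:6](C)(C)[CH:4](N)[C:5](=O)O>>C[O:7][CH:4](N)[C:6](C)(C)[C:5](=O)O`. Sorted by what happens to the bonds, this step stands with steps that start from one molecule, from two public data sets, recomputed alike, in which likewise a carbon-carbon bond forms, a carbon-oxygen bond forms, a carbon-carbon bond breaks and a carbon-oxygen bond breaks. The sorting looks at the changing bonds and at which of them share an atom, at nothing beyond in the molecule; the members hold up to 10 non-hydrogen atoms.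

What are the four reacting atoms in the reactant? It is an amino acid whose amino group sits on the carbon next to the acid carbon, and that carbon, C4, also bears one hydrogen. C6 bears no hydrogen: its four bonds go to C4, to the two methyl carbons and to O7. C5 is the acid carbon itself, with its carbonyl oxygen and its hydroxyl group. O7 is the ether oxygen, bonded to C6 and to the methyl carbon of the methoxy group.

Which bonds change? C4-C5 breaks and C6-O7 breaks, and C6-C5 forms and C4-O7 forms.

What ring appears on the way? At the saddle point the reacting atoms form a ring of four atoms, running C4, C5, C6, O7.

What is new in the product? C4 now bears the methoxy oxygen along with the amino group and its hydrogen, and C6 now bears the acid carbon along with its two methyl groups.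

Both barriers are electronic energies in the gas phase, counted from the minimum at the reactant end of the path, on geometries from B3LYP-D3(BJ)/def2-SVP. This step's barrier reads 83.2 kcal/mol at B3LYP-D3(BJ)/def2-SVP and 91.3 kcal/mol at ωB97M-V/def2-TZVP, a move by +8.1 kcal/mol. The class's own record, 95 steps computed alike: a median move of +4.9 kcal/mol, eight of ten from +1.5 kcal/mol to +8.1 kcal/mol: this step lies at the upper edge of that span. What to allow for on a next step of this class computed alike: 3.4 kcal/mol around the barrier at B3LYP-D3(BJ)/def2-SVP with the class's median added, as in eight of ten or more of these steps. This step's own barriers, 83.2 kcal/mol at B3LYP-D3(BJ)/def2-SVP and 91.3 kcal/mol at ωB97M-V/def2-TZVP, differ by 8.1 kcal/mol; the class's median added gives a sum of 88.1 kcal/mol, 3.2 kcal/mol away: within the allowance. This step belongs to the 95 steps counted.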